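Five atoms make up the ring in which the bonds change, and the reaction as drawn shows them: `C1CC1/[CH:1]=[S+:6]/[O-:4].FC(F)(F)[C:8]#[CH:5]>>FC(F)(F)[C:8]1=[CH:5][C@@H:1](C2CC2)[S:6][O:4]1`. The ring runs C1, C5, C8, O4, S6. C1 bears the cyclopropyl group and C8 the trifluoromethyl group. Two bonds form, C1-C5 and O4-C8, while C1-S6 drops to a single bond and C5-C8 drops from a triple to a double bond. As drawn, from left to right, this step is a 1,3-dipolar cycloaddition of a sulfine (a thiocarbonyl oxide) to an alkyne.

What has to be known before anyone quotes a barrier for this step? What kind of energy is meant? From what point is the climb counted? One saddle point carries several correct numbers, and each of them needs both answers attached.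

The convention comes first: barriers are counted from the separated molecules; unless something else is named they are given in electronic energy, in the gas phase, at ωB97M-V/def2-TZVP//B3LYP-D3(BJ)/def2-SVP. The starting figure for the step is an 18.9 kcal/mol barrier in electronic energy above the separated molecules at ωB97M-V/def2-TZVP//B3LYP-D3(BJ)/def2-SVP in the gas phase.

What does zero-point energy do to that figure? The calculation places the step at a 19.8 kcal/mol barrier in electronic energy with zero-point energy above the separated molecules at ωB97M-V/def2-TZVP//B3LYP-D3(BJ)/def2-SVP in the gas phase. And as an enthalpy? Here the step shows a 19.4 kcal/mol barrier in enthalpy above the separated molecules at ωB97M-V/def2-TZVP//B3LYP-D3(BJ)/def2-SVP in the gas phase. Next comes free energy, and with it a 31.7 kcal/mol barrier in free energy (harmonic, 1 atm) above the separated molecules at ωB97M-V/def2-TZVP//B3LYP-D3(BJ)/def2-SVP in the gas phase. How much hangs on the treatment of the low modes? The alternative treatment yields a 32.8 kcal/mol barrier in free energy (low modes after Grimme, 1 atm) above the separated molecules at ωB97M-V/def2-TZVP//B3LYP-D3(BJ)/def2-SVP in the gas phase.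

The standard state of a free energy for dissolved species is the reference concentration assigned to each molecule. What does that reference do to the count? On the molar scale the step carries a 29.8 kcal/mol barrier in free energy (harmonic, 1 M) above the separated molecules at ωB97M-V/def2-TZVP//B3LYP-D3(BJ)/def2-SVP in the gas phase. Its counterpart for the low modes is a 30.9 kcal/mol barrier in free energy (low modes after Grimme, 1 M) above the separated molecules at ωB97M-V/def2-TZVP//B3LYP-D3(BJ)/def2-SVP in the gas phase.

Every figure so far starts from the separated molecules. What if the count starts from the complex that the two partners form? Then the step has a 20.2 kcal/mol barrier in electronic energy above the complex of the two partners at ωB97M-V/def2-TZVP//B3LYP-D3(BJ)/def2-SVP in the gas phase. As a free energy on the molar scale, the same zero yields a 23.6 kcal/mol barrier in free energy (harmonic, 1 M) above the complex of the two partners at ωB97M-V/def2-TZVP//B3LYP-D3(BJ)/def2-SVP in the gas phase. How far apart do the two zeros lie? Counted from the complex of the two partners the barrier in electronic energy at B3LYP-D3(BJ)/def2-SVP in the gas phase is 3.5 kcal/mol higher than counted from the separated molecules. The depth of the complex is no sharp number here: in a double-zeta basis close partners borrow each other's basis functions, and that lowers both the complex and the transition state by a few kcal/mol against the separated molecules.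

Where does the step lead? It closes the five-membered ring of `FC(F)(F)C1=C[C@@H](C2CC2)SO1`. The path has a -64.6 kcal/mol reaction energy in electronic energy between the minima at the two ends of the path at B3LYP-D3(BJ)/def2-SVP in the gas phase. The step has a -55.1 kcal/mol reaction energy in electronic energy between the minima at the two ends of the path at ωB97M-V/def2-TZVP//B3LYP-D3(BJ)/def2-SVP in the gas phase.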